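`C/[N:1]=[CH:6]/[O:5][c:7]1ccc(OC(F)(F)F)cn1`

Start with what is drawn. N1 carries a methyl group and sits in a double bond to C6. C6 carries one hydrogen and also O5, and O5 links it to C7. C7 is a carbon of a six-membered pyridine ring, right next to the ring nitrogen, and the same ring carries a trifluoromethoxy group. The step as drawn is `C/[N:1]=[CH:6]/[O:5][c:7]1ccc(OC(F)(F)F)cn1>>C[N:1]([CH:6]=[O:5])[c:7]1ccc(OC(F)(F)F)cn1`. Reading left to right, C7-N1 forms and C7-O5 breaks. O5-C6 rises to a double bond and C6-N1 drops to a single bond, so N1 ends up carrying the methyl group, the pyridine ring and C6 as a carbonyl carbon.

The step drawn here, read from left to right, is a Chapman rearrangement.

The forecaster reasoned that N1 would add to C7 and drive negative charge into the ring. It expected the ring nitrogen next to C7 and the trifluoromethoxy group to take up that charge. The forecaster argued that this would make the pyridine ring a good group to move. It reasoned that the cyclic transfer would still cost energy, and it judged the height of the barrier from these two effects. The forecaster thought C7-N1 would form first. It expected C7-O5 to lengthen and break only once that addition had gone some way. The transition state should then sit centrally on the path. The forecaster pictured one transition state on a path in two stages, with addition as one stage and cleavage as the other.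

Now to the calculation. Unless something else is named, an energy here is an electronic energy at B3LYP-D3(BJ)/def2-SVP in the gas phase and a barrier is counted from the minimum at the reactant end of the path. Bond orders are Wiberg bond orders in the IAO basis and charges are IAO charges.

Where on the path does the transition state lie? 34% of the stretch of the path in which the bonds change lies before the transition state. The bonds to read at that spot are C7-N1 and C7-O5: once 34% of the stretch of the path in which the bonds change lies behind, the electronic energy at B3LYP-D3(BJ)/def2-SVP in the gas phase has come to 38.0 kcal/mol above the minimum at the reactant end of the path; C7-N1 measures 1.82 Å (bond order 0.50), C7-O5 measures 1.70 Å (0.56). The blind forecast that the transition state would be central holds: the two forming and breaking bonds have made 44% of their change in bond order at the transition state, on average: by that measure (under 40% early, over 60% late) it is central; where it lies on the way, in per cent of the stretch, is another measure.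

For the height of the climb, the calculation gives a 39.4 kcal/mol barrier at ωB97M-V/def2-TZVP//B3LYP-D3(BJ)/def2-SVP in the gas phase, in electronic energy, above the minimum at the reactant end of the path. Beside that stands a 38.0 kcal/mol barrier at B3LYP-D3(BJ)/def2-SVP in the gas phase, in electronic energy, above the minimum at the reactant end of the path. The blind forecast of 32.0 kcal/mol for the barrier in electronic energy above the minimum at the reactant end of the path at B3LYP-D3(BJ)/def2-SVP in the gas phase turned out 6.0 kcal/mol too low.

Do C7-N1 and C7-O5 change together or one after the other? The blind forecast that C7-N1 would change before C7-O5 along the path does not hold: along the path C7-N1 and C7-O5 change together. C7-N1 is half changed at 36% of the stretch of the path in which the bonds change, and C7-O5 is half changed at 38% of that stretch.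

How many stages does the path have? The blind forecast that the path would run in two stages does not hold: the path has a single stage.

Next the same two bonds, C7-N1 and C7-O5, come up again: once 74% of the stretch of the path in which the bonds change lies behind, the electronic energy at B3LYP-D3(BJ)/def2-SVP in the gas phase has come to 1.4 kcal/mol above the minimum at the reactant end of the path; C7-N1 measures 1.48 Å (bond order 0.93), C7-O5 measures 2.25 Å (0.04). At 74% of that stretch the path is not yet at its end: the energy there lies 26.5 kcal/mol above the minimum at the product end of the path. The calculation gives a reaction energy of -25.1 kcal/mol at B3LYP-D3(BJ)/def2-SVP in the gas phase, in electronic energy, between the minima at the two ends of the path.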